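`Brc1ccc([C:8]([CH:2]=[CH2:1])=[N+:5]=[N-:9])cc1`

A vinyl group and a diazo group share C8, which also carries a para-bromophenyl ring, in the reactant of `Brc1ccc([C:8]([CH:2]=[CH2:1])=[N+:5]=[N-:9])cc1>>Brc1ccc([C:8]2=[CH:2][CH2:1][N:9]=[N:5]2)cc1`. As drawn, from left to right, this step is a 1,5-electrocyclisation of a vinyldiazo compound to a 3H-pyrazole. In the reactant, C8 carries no hydrogen, C2 carries one hydrogen, and C1, the methylene end of the vinyl group, carries two. N5, the inner diazo nitrogen, bears the formal positive charge, and N9, the terminal nitrogen, bears the formal negative charge. One bond forms, C1-N9: it joins the methylene end of the vinyl group to the terminal nitrogen and closes a ring of five atoms, C8, C2, C1, N9 and N5. C1-C2 drops to a single bond, and C2-C8 rises to a double bond. The bond from the diazo carbon to its nitrogen, drawn double in the reactant, is drawn single in the product. The product carries no formal charges. C1 is the one saturated ring atom of the product, a methylene carbon bonded to C2 and N9. Every structure stays as optimised in the gas phase; a solvent model changes the energy alone; as its zero a barrier has the reactant at its lowest located minimum; one level serves throughout, B3LYP-D3(BJ)/def2-SVP, and the energies are electronic. This step's barrier is 23.3 kcal/mol in a conductor-like polarizable continuum model of acetonitrile and 22.7 kcal/mol in the SMD (solvation model based on density) continuum model of acetonitrile, and the shift is -0.6 kcal/mol. Across the 97 steps counted in this class, eight of ten shifts lie from -0.7 kcal/mol to -0.3 kcal/mol, around a median of -0.6 kcal/mol; this step is one of the counted; it lies within that span. When a further step of the class is taken up, its barrier in the conductor-like model of acetonitrile less 0.6 kcal/mol stands for the one in the SMD model of acetonitrile; the margin that goes with the estimate is 0.3 kcal/mol, the farthest that the span runs from its median; the margin is as wide as the shift scatters in the class and says nothing of a model's accuracy. For the step at hand, 23.3 kcal/mol less 0.6 kcal/mol gives 22.7 kcal/mol, the very value computed in the SMD model of acetonitrile, to the tenth; with nothing taken off the gap would be 0.6 kcal/mol.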